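Which bonds have to be made and broken in `C=C/[CH:3]=[N+:1](/C)[O-:2].FC(F)(F)[C:8]#[N:6]>>C=C[C@@H:3]1[N:1](C)[O:2][C:8](C(F)(F)F)=[N:6]1`?

As drawn, from left to right, this step is a 1,3-dipolar cycloaddition of a nitrone to a nitrile.

Two bonds form, C3-N6 and O2-C8, and each of them joins an end of one molecule to an end of the other. No bond between two atoms is lost outright, and no atom leaves either molecule. Two multiple bonds are drawn with a change of order: C3-N1 drops to a single bond, and N6-C8 drops from a triple to a double bond.

What does the first molecule bring to these bonds? Its reacting part is the chain C3, N1, O2. C3 is doubly bonded to N1, and N1 is singly bonded to O2. N1 carries a positive formal charge and a methyl group, and O2 carries a negative formal charge. C3 bears one hydrogen and a vinyl group, whose carbon-carbon double bond stays as drawn.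

What does the second molecule bring? Its reacting part is the cyano group, with C8 triply bonded to N6. N6 is a terminal atom with no substituent, and C8 bears a trifluoromethyl group.

What is new in the product? A ring of five atoms, C3, N1, O2, C8 and N6, closed by the two new bonds. C3 is now a saturated carbon holding two ring nitrogens, its hydrogen and its vinyl group, and it is drawn with one configuration. The formal charges on N1 and O2 are gone, and N6-C8 is the one double bond of the ring.

On geometries from B3LYP-D3(BJ)/def2-SVP throughout: electronic energies in the gas phase, with barriers from the separated molecules. Between B3LYP-D3(BJ)/def2-SVP and ωB97M-V/def2-TZVP this step's barrier moves by +1.2 kcal/mol: from 5.5 kcal/mol to 6.7 kcal/mol. Eight of ten of the 49 steps of its class computed alike show a move between +1.3 kcal/mol and +4.0 kcal/mol, with a median of +3.2 kcal/mol: this step lies under the lower end of that span. What to allow for on a next step of this class computed alike: 1.9 kcal/mol around the barrier at B3LYP-D3(BJ)/def2-SVP with the class's median added, as in eight of ten or more of these steps. For this step the sum did not come within the allowance: 8.7 kcal/mol, 2.0 kcal/mol from its barrier at ωB97M-V/def2-TZVP; taken as it is, the barrier at B3LYP-D3(BJ)/def2-SVP misses that at ωB97M-V/def2-TZVP by 1.2 kcal/mol; this step is one of the 49 steps counted.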